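`Brc1ccc([C:8]2=[CH:4][CH2:6][CH:5]=[CH:7][CH2:11]2)cc1>>Brc1ccc(-[c:8]2[cH:4][cH:6][cH:5][cH:7][cH:11]2)cc1.[H][H]`

`F[C:8]1=[CH:4][CH2:6][CH:5]=[CH:7][CH2:11]1>>F[c:8]1[cH:4][cH:6][cH:5][cH:7][cH:11]1.[H][H]`

Each of the two reactions drawn here, read from left to right, is a loss of dihydrogen from a cyclohexa-1,4-diene to an arene.

In both reactions the same six-membered ring reacts: C8 carries the varied group and is doubly bonded to C4, C4 is joined to C6, C6 to C5, C5 is doubly bonded to C7, C7 is joined to C11, and C11 closes the ring back to C8. C6 and C11 are the two saturated ring carbons; they stand opposite each other across the ring, and each bears two hydrogens, of which H6 on C6 and H11 on C11 are the reacting ones. In both, the H6-C6 and C11-H11 bonds break and the H6-H11 bond forms. C6-C4, C6-C5, C8-C11 and C11-C7 gain double-bond character as the ring becomes a benzene ring. The one change lies on C8: the 4-bromophenyl member carries there a benzene ring with a bromine atom para to the point of attachment, the fluoro member a fluorine atom. No bond at C8 forms or breaks as drawn; C8 stands next to C11, which gives up H11, and is separated from C6 by C4. The products are dihydrogen and, from the 4-bromophenyl member, a biphenyl bearing one bromine para to the ring link; from the fluoro member, fluorobenzene.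

The energies at both levels rest on the geometries optimised at B3LYP-D3(BJ)/def2-SVP; all barriers here are electronic energies in the gas phase; a barrier means, for both members, the height above the reactant at its lowest located minimum; gaps of 1.0 kcal/mol or less are left uncalled. The barriers at B3LYP-D3(BJ)/def2-SVP are 46.0 kcal/mol for the 4-bromophenyl member and 50.2 kcal/mol for the fluoro member: the two lie 4.2 kcal/mol apart, and the 4-bromophenyl member has the lower barrier. The 4-bromophenyl member's barrier stands at 46.3 kcal/mol and the fluoro member's at 50.9 kcal/mol at B3LYP-D3(BJ)/def2-TZVP: the two lie 4.6 kcal/mol apart, and the 4-bromophenyl member has the lower barrier. Between B3LYP-D3(BJ)/def2-SVP and B3LYP-D3(BJ)/def2-TZVP the two barriers move by +0.3 kcal/mol (the 4-bromophenyl member) and +0.7 kcal/mol (the fluoro member); with its sign, as the fluoro member's barrier less the 4-bromophenyl member's, the gap reads +4.2 kcal/mol and then +4.6 kcal/mol: a move of 0.4 kcal/mol. For the 107 pairs counted in this class, which 71 reactions make up, the median size of a barrier's move is 0.4 kcal/mol, that of a gap's move 0.1 kcal/mol; 0.4 kcal/mol or less holds for eight of ten gaps; 45 of the pairs have a gap that is called at B3LYP-D3(BJ)/def2-SVP: at B3LYP-D3(BJ)/def2-TZVP the order is kept in 41 of these, turned round in none and too close to call in 4; this pair is among those counted. When a further pair of the class is taken up, carry the gap over from B3LYP-D3(BJ)/def2-SVP to B3LYP-D3(BJ)/def2-TZVP unchanged and allow 0.4 kcal/mol, which covers eight cases of ten; against a gap's 0.1 kcal/mol, a barrier's own median move is 0.4 kcal/mol: twice as much or more; these numbers leave aside how near either level comes to the truth. Here the gap moves by 0.4 kcal/mol and so lies within the 0.4 kcal/mol that eight of ten keep; the order of the two holds, with the 4-bromophenyl member the lower at B3LYP-D3(BJ)/def2-SVP as at B3LYP-D3(BJ)/def2-TZVP.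

How often such an estimate holds was counted on some computed cases of the class; for further cases it may hold less often.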